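I write the step down as drawn: `CC(C)C[C@H:4](C(=O)O)[NH:7]C(=O)CCCCN.O=C1c2ccccc2C(=O)[N:9]1[O:5]>>CC(C)C[C:4](C(=O)O)[NH:7]C(=O)CCCCN.O=C1c2ccccc2C(=O)[N:9]1[OH:5]`. I read the groups at the reacting atoms. C4 of the substrate carries H4, the amide nitrogen N7, a carboxylic acid group and a methylene group that runs on to an isopropyl end. N7 bears an acyl chain of four methylene groups that stops at a primary amino group. In the phthalimide oxyl, O5 sits on N9. N9 stands in a ring between two carbonyl groups, and that ring is fused to a benzene ring. On the left, O5 has N9 as its one neighbour. On the right, it also bears H4. C4 has three neighbours on the right: N7, the acid carbon and the methylene carbon.

Now I fix what must change. H4-O5 forms. C4-H4 breaks. As drawn, the step is a hydrogen atom transfer to the phthalimide N-oxyl radical. C4-N7 and N9-O5 are each drawn as single bonds on both sides.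

I have open questions. At the transition state, how far is H4 from each of its two heavy neighbours? Does the C4-N7 length stay put across the three pictures, with N7 right beside the carbon that gives up its hydrogen? Does N9-O5 stay put, with O5 taking up that hydrogen? What is the barrier, and where does the step finish?

I take the transition state now. The computation returns H4-O5 at 1.28 Å and C4-H4 at 1.30 Å in the transition state. I need a reference for each of those lengths. The substrate has C4-H4 of length 1.09 Å at the path's reactant end. The product side has H4-O5 measuring 0.99 Å in the path's last minimum.

Next I read C4-N7 in all three pictures. The optimised structures have C4-N7 of length 1.45 Å at the reactant end of the path, C4-N7 measuring 1.41 Å in the transition state and C4-N7 measuring 1.37 Å at the path's end. Now N9-O5 in those pictures. I find N9-O5 measuring 1.25 Å at the path's reactant end, N9-O5 measuring 1.32 Å at the transition state and N9-O5 measuring 1.36 Å at the product end.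

That leaves the energies. A word on them: barriers count from the two partners' complex, as gas-phase free energy (1 atm, 298 K, low modes after Grimme). The neural network potential OrbMol v2 yielded the geometries and energies. The potential approximates ωB97M-V with def2-TZVPD. A small network taught on related steps at the potential's target DFT level corrected each electronic energy. How high is the step? The calculation finds a barrier that comes to 20.5 kcal/mol. And its balance? The step closes with a -5.0 kcal/mol reaction energy between the minima at either end, where the products remain together as one complex. Only one starting conformer and arrangement of the partners was followed. A hydrogen bond that is not drawn joins the former H4 to a carbonyl oxygen (two bonds from C4) at the end. A hydrogen bond that is not drawn joins a hydrogen on nitrogen that stays on its atom to a carbonyl oxygen (two bonds from N9) at the end. Thermal terms come from the potential without the correction.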